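`CC[C:9](=[O:5])/[C:7](c1ccoc1)=[C:8](/C)[O:2][C:6](C)=O>>CC/[C:9]([O:5][C:6](C)=O)=[C:7](\c1ccoc1)[C:8](C)=[O:2]`

`CC[C:9](=[O:5])/[C:7](Cl)=[C:8](/C)[O:2][C:6](C)=O>>CC/[C:9]([O:5][C:6](C)=O)=[C:7](\Cl)[C:8](C)=[O:2]`

Each of the two reactions drawn here, read from left to right, is a 1,5-shift of an acyl group between the two oxygens of an enol ester of a 1,3-dicarbonyl compound.

The single change between the two structures stands on C7: the 3-furyl member has a 3-furyl group there, and the chloro member has a chlorine atom. Everything else in the two reactants is drawn alike. Each reactant is an enol ester. A double bond joins C7 to C8; C8 also carries a methyl group and O2, and O2 is bonded to C6, the carbonyl carbon of an acetyl group. C7 also carries C9, the carbonyl carbon of an ethyl ketone, with O5 as its carbonyl oxygen. In both reactions the new bond O5-C6 forms and the bond O2-C6 breaks, so the acetyl group passes from O2 to O5. Along the chain between the two oxygens, C8-O2 rises to a double bond, O5-C9 drops to a single bond, C9-C7 rises to a double bond and C7-C8 drops to a single bond. The changed group sits on C7, the middle carbon of that chain, two bonds from O2 and from O5. C7 itself forms no new bond and loses none, while both of its bonds within the chain change between double and single. Each product is again an enol ester: O5 carries the acetyl group, a double bond joins C9 to C7, and C8 with O2 is the carbonyl group of a methyl ketone. The 3-furyl group and the chlorine atom remain on C7.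

The kind of energy and the medium stay the same throughout: electronic energy, in the gas phase; each structure is the one optimised at B3LYP-D3(BJ)/def2-SVP, whatever the level of its energy; for either member a barrier is the height above the reactant at its lowest located minimum; gaps of 1.0 kcal/mol or less are left uncalled.

At M06-2X/def2-TZVP one finds a barrier of 16.0 kcal/mol for the 3-furyl member and of 17.2 kcal/mol for the chloro member: the 3-furyl member has the lower barrier, by 1.2 kcal/mol.

The barriers at ωB97M-V/def2-TZVP are 13.7 kcal/mol for the 3-furyl member and 14.8 kcal/mol for the chloro member: the two lie 1.1 kcal/mol apart, and the 3-furyl member has the lower barrier.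

Set against M06-2X/def2-TZVP, ωB97M-V/def2-TZVP moves the 3-furyl member's barrier by -2.3 kcal/mol and the chloro member's by -2.4 kcal/mol; the gap between the two, counted as the chloro member's barrier less the 3-furyl member's, changes from +1.2 kcal/mol to +1.1 kcal/mol, by 0.1 kcal/mol.

With 311 pairs of 235 reactions of this class counted, a gap moves by 0.2 kcal/mol in the median where a barrier moves by 2.3 kcal/mol (sizes alone), and by 0.4 kcal/mol or less in eight pairs of ten; 170 of the pairs have a gap that is called at M06-2X/def2-TZVP: at ωB97M-V/def2-TZVP the order is kept in 158 of these, turned round in none and too close to call in 12; this pair is among those counted.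

Should a further pair of this class come up, what the gap is at M06-2X/def2-TZVP serves as the estimate at ωB97M-V/def2-TZVP, and eight of ten stay within 0.4 kcal/mol of that; against a gap's 0.2 kcal/mol, a barrier's own median move is 2.3 kcal/mol: twice as much or more; the 0.4 kcal/mol comes from the spread of the gaps' moves and says nothing of the error of either level.

For this pair the gap's move is 0.1 kcal/mol: within the 0.4 kcal/mol that covers eight cases of ten; the 3-furyl member has the lower barrier at M06-2X/def2-TZVP and at ωB97M-V/def2-TZVP alike: the order holds.

How often such an estimate holds was counted on some computed cases of the class; for further cases it may hold less often.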